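The question is which bonds change in `FC(F)(F)[C:2]#[N+:4][O-:6].O=C1C=CC(=O)[CH:8]=[C:9]1Cl>>O=C1C=CC(=O)[C@@H:8]2[O:6][N:4]=[C:2](C(F)(F)F)[C@:9]12Cl`, and how high the barrier of that step is.

The ring in which the bonds change has five atoms at the saddle point: C2, N4 and O6 from one partner, C8 and C9 from the other. One partner is a nitrile oxide, a chain of three atoms. C2 carries the trifluoromethyl group and is joined to N4 by a triple bond, N4 bears the formal positive charge, and O6, joined to N4, bears the formal negative charge. The other partner is a chloroquinone: a carbon ring of six atoms with two carbonyl groups and two carbon-carbon double bonds. C8 carries a hydrogen, C9 carries the chlorine, and one of those double bonds joins them, each of the two being bonded to a carbonyl carbon.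

The drawn product shows how the ends meet. C2 joins C9 and O6 joins C8, so the two ends of the three-atom chain bridge the two ends of the double bond. In the product C2-N4 drops to a double bond and C9-C8 drops to a single bond. O6-N4 is drawn as a single bond on both sides, and both formal charges are gone from the drawing of the product. Counting neighbours gives the same account: C2 goes from two to three, O6 from one to two, C8 and C9 each from three to four, and N4 keeps its two. The two carbonyl groups, the remaining ring double bond, the chlorine and the trifluoromethyl group stay as drawn. All these changes belong to one step with one saddle point, and its height is the number asked for.

No structure was relaxed in a solvent: each number there rests on single points at the gas-phase geometries and is set against the gas phase; energies are electronic, at B3LYP-D3(BJ)/def2-SVP, the barrier counted from the complex of the two partners; 0.5 kcal/mol or less counts as about the same.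

The calculation finds a barrier of 16.6 kcal/mol in the gas phase for this step.

In the conductor-like model acetonitrile raises the barrier by 0.1 kcal/mol and toluene raises it by 0.1 kcal/mol: both count as about the same as in the gas phase.

In SMD acetonitrile raises the barrier by 0.3 kcal/mol and toluene raises it by 0.6 kcal/mol: the first counts as about the same as in the gas phase.

Which of the two continuum models is used, the conductor-like one or SMD, moves the barrier by no more than 0.5 kcal/mol for either solvent.

By charge is meant the IAO charge.

The labelled atoms are C2, N4 and O6 of the nitrile oxide and C8 and C9 of the quinone ring, and at them C2-C9 and O6-C8 form, C2-N4 drops to a double bond, C9-C8 drops to a single bond, and O6-N4 is drawn single on both sides.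

The labelled atoms bear 0.23 e less charge, whatever its sign, at the transition state than at the reactant end of the path.

In every 100 steps computed alike whose labelled atoms bear over 0.10 e less charge, signs aside, at the transition state, acetonitrile in the conductor-like model lowers the barrier in 30, raises it in 35 and leaves it about the same in 35: this step belongs to the 35 with about the same barrier; in SMD acetonitrile leaves this step's barrier about the same.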